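The question is this: across eleven members of one silyl shift from nitrogen to oxygen, which differ in the group on the ester oxygen, how high is the barrier, and which other quantity changes from member to member along with it?

Start with the methyl member, `CO[C:5](=[O:2])[N:4](C)[SiH3:9]`. C5 bears three atoms: the carbonyl oxygen O2, the nitrogen N4 and an ester oxygen that carries no label. N4 in turn bears a methyl group and the silyl group at Si9. The step is `CO[C:5](=[O:2])[N:4](C)[SiH3:9]>>CO/[C:5]([O:2][SiH3:9])=[N:4]\C`. The silyl group passes from N4 to O2: Si9-O2 forms and Si9-N4 breaks, in the same step. In the drawn structures, N4-C5 rises to a double bond and C5-O2 drops to a single bond. All eleven members share these four changes, with the same labels on the same atoms.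

What differs is the group on the unlabelled ester oxygen. That oxygen is bound to C5, and the group on it is bonded to none of N4, O2 or Si9. The atom that gives up silicon is nitrogen in every member, and the atom that takes it up is oxygen in every member.

As drawn, the members fall into four sets. The methyl, ethyl and isopropyl members carry plain alkyl groups, as in `CC(C)OC(=O)N(C)[SiH3]`. The cyclopropyl and cyclobutyl members carry a carbon ring bound through one of its ring atoms, as in `CN([SiH3])C(=O)OC1CC1`. The methoxymethyl and acetoxymethyl members have a second oxygen on the carbon next to the ester oxygen, as in `CC(=O)OCOC(=O)N(C)[SiH3]`. In the benzyl, (trimethylsilyl)methyl, cyanomethyl and (methoxycarbonyl)methyl members, that carbon is a methylene bearing a phenyl ring, a silicon atom, a cyano group and an ester group respectively, as in `CN([SiH3])C(=O)OCC#N`.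

Three things are open. How high is the barrier for each group? Does the reaction energy go with it? Do the bonds and the charges at the transition state change from member to member?

Take the barriers. The level is ωB97M-V/def2-TZVP//B3LYP-D3(BJ)/def2-SVP in the gas phase and the energies are given in electronic energy, unless something else is named; a barrier is counted from the minimum at the reactant end of the path. Setting a plain alkyl group beside a ring, the barrier in electronic energy above the minimum at the reactant end of the path at ωB97M-V/def2-TZVP//B3LYP-D3(BJ)/def2-SVP in the gas phase for the methyl member, 17.6 kcal/mol, and that for the cyclobutyl member, 17.0 kcal/mol, are about the same. Next come a plain alkyl group and a group with an ester on its methylene: the barrier in electronic energy above the minimum at the reactant end of the path at ωB97M-V/def2-TZVP//B3LYP-D3(BJ)/def2-SVP in the gas phase for the isopropyl member, 16.9 kcal/mol, is lower than that for the (methoxycarbonyl)methyl member, 18.0 kcal/mol. The pair with silicon on the methylene and with a second oxygen there gives this: the barrier in electronic energy above the minimum at the reactant end of the path at ωB97M-V/def2-TZVP//B3LYP-D3(BJ)/def2-SVP in the gas phase for the (trimethylsilyl)methyl member, 17.5 kcal/mol, and that for the acetoxymethyl member, 18.0 kcal/mol, are about the same. Ethyl meets cyclopropyl: the barrier in electronic energy above the minimum at the reactant end of the path at ωB97M-V/def2-TZVP//B3LYP-D3(BJ)/def2-SVP in the gas phase for the ethyl member, 17.1 kcal/mol, and that for the cyclopropyl member, 17.2 kcal/mol, are about the same. The group with the phenyl ring comes with a barrier of 17.4 kcal/mol in electronic energy above the minimum at the reactant end of the path at ωB97M-V/def2-TZVP//B3LYP-D3(BJ)/def2-SVP in the gas phase for the benzyl member. The group with an ether oxygen on the methylene comes with a barrier of 17.4 kcal/mol in electronic energy above the minimum at the reactant end of the path at ωB97M-V/def2-TZVP//B3LYP-D3(BJ)/def2-SVP in the gas phase for the methoxymethyl member. For the group with the cyano function, the highest barrier in electronic energy above the minimum at the reactant end of the path at ωB97M-V/def2-TZVP//B3LYP-D3(BJ)/def2-SVP in the gas phase in the series is 19.5 kcal/mol, for the cyanomethyl member. Across all eleven there is a range of 2.6 kcal/mol between the lowest and the highest value of the barrier in electronic energy above the minimum at the reactant end of the path at ωB97M-V/def2-TZVP//B3LYP-D3(BJ)/def2-SVP in the gas phase in the series.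

Does the reaction energy go along with the barrier? Each member ends with Si9 on O2 and a carbon-nitrogen double bond, and the four sets can be taken in turn. The plain alkyl groups come with a reaction energy for the methyl member of 11.8 kcal/mol in electronic energy between the minima at the two ends of the path at ωB97M-V/def2-TZVP//B3LYP-D3(BJ)/def2-SVP in the gas phase, a reaction energy for the ethyl member of 11.8 kcal/mol in electronic energy between the minima at the two ends of the path at ωB97M-V/def2-TZVP//B3LYP-D3(BJ)/def2-SVP in the gas phase and a reaction energy for the isopropyl member of 11.7 kcal/mol in electronic energy between the minima at the two ends of the path at ωB97M-V/def2-TZVP//B3LYP-D3(BJ)/def2-SVP in the gas phase. The two rings bring a reaction energy for the cyclopropyl member of 10.9 kcal/mol in electronic energy between the minima at the two ends of the path at ωB97M-V/def2-TZVP//B3LYP-D3(BJ)/def2-SVP in the gas phase and a reaction energy for the cyclobutyl member of 11.4 kcal/mol in electronic energy between the minima at the two ends of the path at ωB97M-V/def2-TZVP//B3LYP-D3(BJ)/def2-SVP in the gas phase. With a second oxygen on the carbon next to the ester oxygen there are a reaction energy for the methoxymethyl member of 11.8 kcal/mol in electronic energy between the minima at the two ends of the path at ωB97M-V/def2-TZVP//B3LYP-D3(BJ)/def2-SVP in the gas phase and a reaction energy for the acetoxymethyl member of 11.1 kcal/mol in electronic energy between the minima at the two ends of the path at ωB97M-V/def2-TZVP//B3LYP-D3(BJ)/def2-SVP in the gas phase. The cyano and ester groups on the methylene stand at a reaction energy for the cyanomethyl member of 11.6 kcal/mol in electronic energy between the minima at the two ends of the path at ωB97M-V/def2-TZVP//B3LYP-D3(BJ)/def2-SVP in the gas phase and a reaction energy for the (methoxycarbonyl)methyl member of 11.8 kcal/mol in electronic energy between the minima at the two ends of the path at ωB97M-V/def2-TZVP//B3LYP-D3(BJ)/def2-SVP in the gas phase. The phenyl ring and the silicon atom on the methylene complete the set with a reaction energy for the benzyl member of 11.5 kcal/mol in electronic energy between the minima at the two ends of the path at ωB97M-V/def2-TZVP//B3LYP-D3(BJ)/def2-SVP in the gas phase and a reaction energy for the (trimethylsilyl)methyl member of 12.4 kcal/mol in electronic energy between the minima at the two ends of the path at ωB97M-V/def2-TZVP//B3LYP-D3(BJ)/def2-SVP in the gas phase. Across the series the barrier in electronic energy above the minimum at the reactant end of the path at ωB97M-V/def2-TZVP//B3LYP-D3(BJ)/def2-SVP in the gas phase shows no usable straight-line relation with the reaction energy in electronic energy between the minima at the two ends of the path at ωB97M-V/def2-TZVP//B3LYP-D3(BJ)/def2-SVP in the gas phase.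

Now the transition state itself. By bond order is meant the Wiberg bond order in the IAO basis, by charge the IAO charge, at B3LYP-D3(BJ)/def2-SVP. How far have the two bonds at silicon come at that point? The transition state is central in all eleven members. For a start, Si9-O2 stands at 61% of its change in bond order at the transition state of the methyl member, and Si9-N4 stands at 49% of its change in bond order. Turning to the cyano group, Si9-O2 stands at 60% of its change in bond order at the transition state of the cyanomethyl member, and Si9-N4 stands at 49% of its change in bond order. For the ethyl group, Si9-O2 stands at 62% of its change in bond order at the transition state of the ethyl member, and Si9-N4 stands at 50% of its change in bond order. With silicon on the methylene, Si9-O2 stands at 62% of its change in bond order at the transition state of the (trimethylsilyl)methyl member, and Si9-N4 stands at 49% of its change in bond order.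

Which charges do Si9, N4 and O2 carry at that point? The computed transition states show Si9 with a charge of 0.81 e at the transition state of the methyl member, N4 with a charge of -0.39 e and O2 with a charge of -0.56 e. Beside these stand Si9 with a charge of 0.80 e at the transition state of the cyanomethyl member, N4 with a charge of -0.38 e and O2 with a charge of -0.55 e. Beside those stand Si9 with a charge of 0.80 e at the transition state of the methoxymethyl member, N4 with a charge of -0.38 e and O2 with a charge of -0.57 e.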